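`CN(C)C(=O)[CH2:4][CH2:8][O:6][C:5](C)=[O:3]`

C4 carries the carbonyl carbon of the dimethylamide group, and its neighbour C8 carries the ester oxygen O6 of an acetate: `CN(C)C(=O)[CH2:4][CH2:8][O:6][C:5](C)=[O:3]>>C[C:5]([OH:3])=[O:6].CN(C)C(=O)[CH:4]=[CH2:8]`.

As drawn, from left to right, this step is an ester pyrolysis (syn elimination of an acid from a carboxylic or carbonic ester).

The left side holds one molecule, `CC(=O)OCCC(=O)N(C)C`, an acetate ester with the dimethylamide group at the end of its alcohol part. The right side holds two molecules: acetic acid, `CC(=O)O`, and the unsaturated amide `C=CC(=O)N(C)C`.

Hydrogen H4 starts on C4, the carbon attached to the amide carbonyl, and ends on O3, the carbonyl oxygen of the acetate: H4-C4 breaks and H4-O3 forms. C8-O6 breaks, and this cuts the acetate from the chain. C4-C8 rises to a double bond, with C8 as the methylene end of the new alkene. Inside the acetate, O6-C5 rises to a double bond and C5-O3 drops to a single bond. O3 ends as the hydroxyl oxygen of the acid, carrying the former H4, and O6 as its carbonyl oxygen. At the transition state, H4, C4, C8, O6, C5 and O3 form a ring of six atoms. Its shape is s-cis: the oxygen of the amide carbonyl stands on the same side of its bond to C4 as the forming double bond C4-C8.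

The class is one in which one molecule becomes two; both reaction energies are differences between the separate, relaxed molecules of the two sides, product side less reactant side; energies, geometries and harmonic frequencies alike come from B3LYP-D3(BJ)/def2-SVP, gas phase; each species counts as an ideal gas at 1 atm, 298.15 K. This step's reaction energy is 20.7 kcal/mol in electronic energy and 6.1 kcal/mol in free energy: a correction of -14.6 kcal/mol. By itself the entropy term is -12.1 kcal/mol: each of the two products has translation and rotation of its own, where the one reactant had a single share; beside the entropy term stands -2.5 kcal/mol of zero-point energy and thermal enthalpy. Class aside, over 8,144 computed steps in which one molecule becomes two, none larger than 24 non-hydrogen atoms, around a median of -15.1 kcal/mol, four in five of the corrections lie from -17.1 kcal/mol to -13.3 kcal/mol; for a step whose class is not counted, that gives: electronic reaction energy less 15.1 kcal/mol, margin 2.0 kcal/mol. The margin is too narrow for some kinds of splitting, though, which take off about 18 kcal/mol. For the 226 steps counted in this class alone the correction has a median of -14.9 kcal/mol and spans -15.9 kcal/mol to -14.0 kcal/mol in four cases of five; this step lies inside that range. On a further step of the class the estimate of the reaction energy in free energy is its electronic reaction energy less 14.9 kcal/mol, give or take 1.0 kcal/mol, as far as that range reaches from the median; neither margin says how accurate a reaction energy is at this level: each measures the spread of the correction. The coarser rule, worked on this step, gives 5.6 kcal/mol where the calculation has 6.1 kcal/mol: 0.5 kcal/mol apart, inside the coarser rule's margin of 2.0 kcal/mol. The class's rule yields 20.7 kcal/mol less 14.9 kcal/mol, that is 5.8 kcal/mol, and leaves 0.3 kcal/mol to the computed 6.1 kcal/mol: inside the class's margin of 1.0 kcal/mol; on this step the class's rule is the closer of the two.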